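`N#CC[N:1]=[N+:4]=[N-:5].O=[N+]([O-])[CH:9]=[CH2:2]`

Start with what has to change. N1-C9 forms and N5-C2 forms. These join the azide `N#CC[N:1]=[N+:4]=[N-:5]` to the alkene `O=[N+]([O-])[CH:9]=[CH2:2]` and give `N#CC[N:1]1[N:4]=[N:5][CH2:2][C@H:9]1[N+](=O)[O-]`. In the drawn structures, N1-N4 drops to a single bond and C9-C2 drops to a single bond as well. N1 is the azide nitrogen that carries the cyanomethyl group. N5 is the terminal nitrogen with the formal negative charge. C9 is the alkene carbon that bears the nitro group, and C2 is the methylene end. The product holds a ring of five atoms, built from N1, N4, N5, C2 and C9.

That is all the drawings tell. Several things remain open. How high is the climb? Where on the path does the transition state lie? How do the two new bonds stand at the points that can be inspected? Does the path show a stop on the way?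

Before any figure can be trusted, its meaning has to be fixed. For the energies, barriers are counted from the complex of the two partners; unless something else is named they are given in electronic energy, in the gas phase, at B3LYP-D3(BJ)/def2-SVP. For the measure of bonding, the bond orders are of Wiberg's kind, in the IAO basis.

Now walk the path from the reactant end. The thing to look at near the start of the stretch is the pair of contacts between the two molecules, nitrogen to carbon on each side. In the calculation, at 3% of the stretch of the path in which the bonds change the electronic energy at B3LYP-D3(BJ)/def2-SVP in the gas phase is 8.2 kcal/mol above the complex of the two partners, with N1-C9 at 2.53 Å (bond order 0.05), N5-C2 at 2.57 Å (0.07).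

What has to be known next is the place of the summit. According to the computed path, the transition state lies at 47% of the stretch of the path in which the bonds change. The atoms to inspect there are again the two nitrogen-carbon pairs, now as members of the ring of five reacting atoms: at 47% of the stretch of the path in which the bonds change the electronic energy at B3LYP-D3(BJ)/def2-SVP in the gas phase is 19.4 kcal/mol above the complex of the two partners, with N1-C9 at 2.13 Å (bond order 0.33), N5-C2 at 2.03 Å (0.43). A sceptic asks how that place is to be judged on the scale of the bond changes, and the answer is that judged by how far the bond changes have come, the transition state is early.

And the two new bonds, each taken by itself? For the bond at the carbon with the nitro group, N1-C9 reaches half of its change at 61% of the stretch of the path in which the bonds change. For the bond at the methylene end, N5-C2 reaches half of its change at 51% of that stretch.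

Is there any resting place between the ends? On this count, the path has a single stage.

Beyond the summit the question is where the ring closure stands on the product side. Look once again at both nitrogen-carbon distances and at their bond orders: at 73% of the stretch of the path in which the bonds change the electronic energy at B3LYP-D3(BJ)/def2-SVP in the gas phase is 8.2 kcal/mol above the complex of the two partners, with N1-C9 at 1.85 Å (bond order 0.67), N5-C2 at 1.70 Å (0.81).

What remains is the height itself, and how it depends on the method that is asked. The path's own summit corresponds to a barrier in electronic energy above the complex of the two partners at B3LYP-D3(BJ)/def2-SVP in the gas phase that comes to 19.4 kcal/mol. On the same geometries, the second method yields a barrier in electronic energy above the complex of the two partners at ωB97M-V/def2-TZVP//B3LYP-D3(BJ)/def2-SVP in the gas phase that comes to 23.2 kcal/mol.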